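Student: How close can somebody come to this ring closure from the drawn structures alone, and where does the calculation land?

Let us begin with what the forecaster could see. It had the two drawn molecules, the list of bonds that change, the level of theory and the medium. It had no energy, no distance and no bond order from the calculation. The reaction is `C=C[N:9]=[N+:7]=[N-:3].CC(=O)O[CH:1]=[C:6](C)C>>C=C[N:9]1[N:7]=[N:3][C@H:1](OC(C)=O)[C:6]1(C)C`. To fix the names, partner A is `C=C[N:9]=[N+:7]=[N-:3]`, which bears N3, N7 and N9, and partner B is `CC(=O)O[CH:1]=[C:6](C)C`, which bears C1 and C6. Read off the drawing, N9 carries the vinyl group and N3 is the free end of the chain of three nitrogen atoms. C1 carries the acetoxy group and one hydrogen, and C6 carries two methyl groups. N9-C6 forms and N3-C1 forms, so a five-membered ring closes in the product.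

Now the reasoning from the structures. The forecaster reasoned that the ester oxygen on C1 would push electrons into the alkene. It expected the filled orbital of the alkene and the empty orbital of the nitrogen chain to be the pair that counts, and it thought that the vinyl group on N9 would help by bringing that empty orbital down. The forecaster judged C6 to be the nucleophilic end of the alkene, and it mistakenly thought that the empty orbital would weigh heaviest on N9, though in an azide that orbital weighs more on the free end, N3. The N9-C6 contact should therefore be the tighter of the two at the saddle point, in the forecaster's view. The N3-C1 contact was expected to stay stretched, since the forecaster thought C1 the weaker nucleophile. For the barrier, the forecaster argued that the substituents around N9 and C6 would get in each other's way, and it thought that C1 would be paired with a nitrogen it does not favour electronically. Both points should push the barrier above that of a well-suited pair. As both distances would still stand above their final values, the forecaster pictured a saddle point about midway along the path.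

Then the calculation, geometry first. On the course of the path, the path has a single stage, and the reacting atoms form a ring of five atoms at the saddle point. The optimised saddle point has an N9-C6 distance of 2.20 Å at the transition state. The forecast of 2.12 Å for N9-C6 was 0.08 Å too short, which counts as a hit. The other new contact comes out as an N3-C1 distance of 2.11 Å. For this second distance, the forecast of 2.35 Å for N3-C1 was 0.24 Å too long. The guess that N9-C6 would be the tighter contact does not hold, as N3-C1 is the shorter of the two.

The height of the climb comes next, and a convention is needed: unless something else is named, an energy here is an electronic energy at ωB97X-D/def2-TZVP on geometries from B3LYP-D3(BJ)/def2-SVP in the gas phase, and a barrier is counted from the complex of the two partners. With that settled, the calculation gives a 28.7 kcal/mol barrier in electronic energy above the complex of the two partners at ωB97X-D/def2-TZVP//B3LYP-D3(BJ)/def2-SVP in the gas phase. The blind forecast of 26.0 kcal/mol for the barrier in electronic energy above the complex of the two partners at ωB97X-D/def2-TZVP//B3LYP-D3(BJ)/def2-SVP in the gas phase was 2.7 kcal/mol too low. On the far side of the saddle point lies a reaction energy of -24.1 kcal/mol in electronic energy between the minima at the two ends of the path at ωB97X-D/def2-TZVP//B3LYP-D3(BJ)/def2-SVP in the gas phase.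

What remains is where on the path the saddle point sits. A word on the measures used: the charges are IAO charges and the bond orders are of Wiberg's kind, in the IAO basis, at B3LYP-D3(BJ)/def2-SVP. By these measures N9-C6 has made 30% of its change in bond order at the transition state, and N3-C1 has made 37% of its change in bond order. Over both contacts, the two forming bonds have made 34% of their change in bond order on average. On the position of the saddle point, the blind forecast that the transition state would be central does not hold: this is an early transition state.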